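A: Take `CC(C)/[CH:8]=[CH:7]/[CH:2]=[CH:4]\[CH:1]=[C:5]=O>>CC(C)[C@@H:8]1[CH:7]=[CH:2][CH:4]=[CH:1][C:5]1=O`: an isopropyl group sits on C8, which also carries one hydrogen, and at the far end of the chain C5 is the ketene carbon, double-bonded to oxygen and to C1.

B: Which bonds have to change?

A: C5-C8 forms, and a six-membered ring closes, with C5 as its carbonyl carbon and the isopropyl group on C8. C1-C4 rises to a double bond, and so does C2-C7. C5-C1, C4-C2 and C7-C8 each drop to a single bond.

A: The step drawn here, read from left to right, is a six-electron ring closure of a dienylketene to a cyclohexa-2,4-dienone.

B: Where was the saddle point found?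

A: The saddle point and the minima on both sides were optimised at B3LYP-D3(BJ)/def2-SVP, and every other level here is a single point on those geometries.

B: How high is the barrier at the geometry's own level? And how far does that number differ from level to level?

A: What follows is electronic energy at B3LYP-D3(BJ)/def2-SVP in the gas phase wherever nothing else is named, with each barrier counted from the reactant at its lowest located minimum. For this step, the calculation finds a barrier of 10.0 kcal/mol in electronic energy above the reactant at its lowest located minimum at B3LYP-D3(BJ)/def2-SVP in the gas phase.

B: And with the dispersion term taken off?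

A: That level has a barrier of 13.6 kcal/mol in electronic energy above the reactant at its lowest located minimum at B3LYP/def2-SVP//B3LYP-D3(BJ)/def2-SVP in the gas phase.

B: What about another basis set?

A: Here we have a barrier of 9.8 kcal/mol in electronic energy above the reactant at its lowest located minimum at B3LYP-D3(BJ)/6-31G(d)//B3LYP-D3(BJ)/def2-SVP in the gas phase.

B: And the other functionals?

A: One of them comes with a barrier of 10.7 kcal/mol in electronic energy above the reactant at its lowest located minimum at PBE0-D3(BJ)/def2-TZVP//B3LYP-D3(BJ)/def2-SVP in the gas phase. Next stands a barrier of 13.1 kcal/mol in electronic energy above the reactant at its lowest located minimum at ωB97M-V/def2-TZVP//B3LYP-D3(BJ)/def2-SVP in the gas phase. The list closes with a barrier of 14.1 kcal/mol in electronic energy above the reactant at its lowest located minimum at ωB97X-D/def2-TZVP//B3LYP-D3(BJ)/def2-SVP in the gas phase.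

B: Now the reaction energies, in the same order of levels.

A: For the geometry's own level, the step has a reaction energy in electronic energy between the separate, relaxed molecules of the two sides at B3LYP-D3(BJ)/def2-SVP in the gas phase that comes to -23.6 kcal/mol. Next comes a reaction energy in electronic energy between the separate, relaxed molecules of the two sides at B3LYP/def2-SVP//B3LYP-D3(BJ)/def2-SVP in the gas phase that comes to -19.2 kcal/mol. Then there is a reaction energy in electronic energy between the separate, relaxed molecules of the two sides at B3LYP-D3(BJ)/6-31G(d)//B3LYP-D3(BJ)/def2-SVP in the gas phase that comes to -24.7 kcal/mol. The step also has a reaction energy in electronic energy between the separate, relaxed molecules of the two sides at PBE0-D3(BJ)/def2-TZVP//B3LYP-D3(BJ)/def2-SVP in the gas phase that comes to -24.2 kcal/mol. After that stands a reaction energy in electronic energy between the separate, relaxed molecules of the two sides at ωB97M-V/def2-TZVP//B3LYP-D3(BJ)/def2-SVP in the gas phase that comes to -24.7 kcal/mol. The last entry is a reaction energy in electronic energy between the separate, relaxed molecules of the two sides at ωB97X-D/def2-TZVP//B3LYP-D3(BJ)/def2-SVP in the gas phase that comes to -23.5 kcal/mol.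

B: How far does each barrier lie from the one at the geometry's own level? Begin with the dispersion term.

A: At B3LYP-D3(BJ)/def2-SVP, in electronic energy, the D3(BJ) dispersion term lowers the barrier, counted from the reactant at its lowest located minimum, by 3.7 kcal/mol.

B: And the basis set?

A: Going from B3LYP-D3(BJ)/def2-SVP to B3LYP-D3(BJ)/6-31G(d)//B3LYP-D3(BJ)/def2-SVP, in electronic energy in the gas phase, moves the barrier, counted from the reactant at its lowest located minimum, by 0.2 kcal/mol, which counts as about the same.

B: The three other functionals?

A: Going from B3LYP-D3(BJ)/def2-SVP to PBE0-D3(BJ)/def2-TZVP//B3LYP-D3(BJ)/def2-SVP, in electronic energy in the gas phase, moves the barrier, counted from the reactant at its lowest located minimum, by 0.7 kcal/mol, which counts as about the same. Going from B3LYP-D3(BJ)/def2-SVP to ωB97M-V/def2-TZVP//B3LYP-D3(BJ)/def2-SVP, in electronic energy in the gas phase, raises the barrier, counted from the reactant at its lowest located minimum, by 3.2 kcal/mol. Going from B3LYP-D3(BJ)/def2-SVP to ωB97X-D/def2-TZVP//B3LYP-D3(BJ)/def2-SVP, in electronic energy in the gas phase, raises the barrier, counted from the reactant at its lowest located minimum, by 4.2 kcal/mol.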